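`CC(C)(C)c1cc[c:7](-[c:3]2[n:1][o:2][c:9](=O)[o:4]2)cn1`

Which groups sit on the atoms of this step? A pyridine ring carries a tert-butyl group on a carbon next to its ring nitrogen. Across the ring from that carbon stands C7, which is flanked by two ring carbons that each bear one hydrogen, and one of these two is bonded to the ring nitrogen. On C7 hangs a five-membered ring, attached through C3. The reaction as drawn is `CC(C)(C)c1cc[c:7](-[c:3]2[n:1][o:2][c:9](=O)[o:4]2)cn1>>CC(C)(C)c1cc[c:7]([N:1]=[C:3]=[O:4])cn1.O=[C:9]=[O:2]`.

As drawn, from left to right, this step is a loss of carbon dioxide from a dioxazolone to an isocyanate (the Lossen type).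

What does the five-membered ring hold? Going round it from C3, the atoms are N1, O2, C9 and O4, and O4 closes the ring back to C3. C3 bears the pyridine ring, a double bond to N1 and a single bond to O4. N1 has no substituent outside the ring. C9 stands between the two ring oxygens and carries a carbonyl oxygen of its own.

Which bonds change? Three bonds break: C7-C3, N1-O2 and C9-O4. One bond forms: C7-N1. C3-O4 rises to a double bond, and O2-C9 rises to a double bond.

What stands on the pyridine ring in the product? The structure is `CC(C)(C)c1cc[c:7]([N:1]=[C:3]=[O:4])cn1`: C7 now bears N1, and C3 stands between N1 and O4 with a double bond to each. The tert-butyl group and the pyridine ring appear on both sides as drawn. C9 now bears O2 and its carbonyl oxygen, and these three atoms make up the second product, `O=C=O`.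

Barriers from the reactant at its lowest located minimum, in electronic energy, in the gas phase, on geometries optimised at B3LYP-D3(BJ)/def2-SVP. From B3LYP/def2-SVP to B3LYP-D3(BJ)/def2-SVP this step's barrier goes from 42.1 kcal/mol to 41.8 kcal/mol: by -0.3 kcal/mol. Among the 132 steps of its class computed alike the median move is -0.3 kcal/mol; between -0.5 kcal/mol and -0.1 kcal/mol lie eight of ten: this step lies inside that span. For a next step of this class computed alike: add the class's median to the barrier at B3LYP/def2-SVP and allow for 0.2 kcal/mol: so near the sum came to the barrier at B3LYP-D3(BJ)/def2-SVP in eight of ten or more of these steps. On this step itself 42.1 kcal/mol with the median added gives 41.8 kcal/mol, 0.0 kcal/mol from the 41.8 kcal/mol at B3LYP-D3(BJ)/def2-SVP: within that allowance.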